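`CC(=O)[N-:1]/[N+:7](C)=[N:3]/C.c1csc([C:4]#[CH:5])c1`

Take five atoms, N1, N7, N3, C4 and C5: at the transition state they form the ring in which the bonds change. Three of them come from one molecule and two from the other. Here is the reaction as drawn: `CC(=O)[N-:1]/[N+:7](C)=[N:3]/C.c1csc([C:4]#[CH:5])c1>>CC(=O)[N:1]1[N:7](C)[N:3](C)[C:4](c2cccs2)=[CH:5]1`. As drawn, from left to right, this step is a 1,3-dipolar cycloaddition of an azimine to an alkyne.

What do you see on the left? In the azimine `C/[N:3]=[N+:7](\C)[N-:1]C(C)=O`, the chain N1, N7, N3 is open. N1 carries the acetyl group and a formal negative charge. N7 carries a methyl group and a formal positive charge, and it is joined to N1 by a single bond and to N3 by a double bond. N3 carries the other methyl group. In the alkyne `[CH:5]#[C:4]c1cccs1`, C4 holds the thiophene ring, C5 is the terminal carbon with its hydrogen, and C4-C5 is a triple bond.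

And on the right? Count the ring as drawn: it has five members, and the formal charges are gone. Each group stays on its atom: acetyl on N1, methyl on N7 and on N3, the thiophene ring on C4, the hydrogen on C5. Which bonds have to change? N3-C4 and N1-C5 are the two new bonds. N3-N7 drops to a single bond. C4-C5 is drawn triple on the left and double on the right.

Now to the path, and two conventions come with it. Unless something else is named, an energy here is an electronic energy at B3LYP-D3(BJ)/def2-SVP in the gas phase, and a barrier is counted from the complex of the two partners. The charges are IAO charges and the bond orders are of Wiberg's kind, in the IAO basis.

The two bonds to watch are N3-C4 and N1-C5. 26% into the stretch of the path in which the bonds change, the electronic energy at B3LYP-D3(BJ)/def2-SVP in the gas phase stands at 14.9 kcal/mol above the complex of the two partners; N3-C4 is 2.45 Å long (bond order 0.14), N1-C5 is 2.25 Å long (0.20).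

Where does the transition state lie? The transition state lies at 41% of the stretch of the path in which the bonds change, and judged by how far the bond changes have come, the transition state is early. How high is that saddle point? The calculation gives a 16.9 kcal/mol barrier in electronic energy above the complex of the two partners at B3LYP-D3(BJ)/def2-SVP in the gas phase. Beside it stands a 19.8 kcal/mol barrier in electronic energy above the complex of the two partners at ωB97M-V/def2-TZVP//B3LYP-D3(BJ)/def2-SVP in the gas phase.

How many stages does the path have? The path runs in one stage.

Look once more at N3-C4 and N1-C5. 97% into the stretch of the path in which the bonds change, the electronic energy at B3LYP-D3(BJ)/def2-SVP in the gas phase stands at 26.9 kcal/mol below the complex of the two partners; N3-C4 is 1.54 Å long (bond order 0.98), N1-C5 is 1.48 Å long (0.98). The point at 97% of that stretch is not the path's end: its energy stands 27.1 kcal/mol above the minimum at the product end of the path. The calculation puts the whole step at a -54.0 kcal/mol reaction energy in electronic energy between the minima at the two ends of the path at B3LYP-D3(BJ)/def2-SVP in the gas phase.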